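`CS[C:6](=[S:2])[O:1][CH2:9][CH2:7]F`

One bond has to be made, H7-S2, and two have to be broken, H7-C7 and C9-O1, in `CS[C:6](=[S:2])[O:1][CH2:9][CH2:7]F>>CS[C:6]([SH:2])=[O:1].F[CH:7]=[CH2:9]`.

As drawn, from left to right, this step is a Chugaev elimination.

The reactant `CS[C:6](=[S:2])[O:1][CH2:9][CH2:7]F` is a xanthate ester. Its central carbon C6 carries a methylthio group, the thione sulfur S2 and the oxygen O1. O1 is bonded to the methylene carbon C9, and C9 to C7, which bears fluorine, H7 and a second hydrogen. H7 passes from C7 to S2. The first product, `CS[C:6](=[O:1])[SH:2]`, is a half ester of dithiocarbonic acid: S2 is now a thiol sulfur, C6-S2 drops to a single bond and O1-C6 rises to a double bond. The methylthio group stays on C6. The second product, fluoroethene `[CH2:9]=[CH:7]F`, consists of the two carbons of the former chain, and C7-C9 rises to a double bond. In this alkene C7 bears the fluorine and C9 is the methylene end.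

Both levels are run on one set of geometries, from B3LYP-D3(BJ)/def2-SVP; the energies are electronic, in the gas phase; by reaction energy is meant the difference between the separate, relaxed molecules of the two sides. This step's reaction energy reads 12.3 kcal/mol at M06-2X/def2-TZVP and 10.3 kcal/mol at ωB97M-V/def2-TZVP: a shift of -2.0 kcal/mol. In this class, with 148 steps counted, the median shift is -0.8 kcal/mol and eight of ten fall between -1.5 kcal/mol and -0.3 kcal/mol; this step is among those counted and lies under that span. For a further step of this class, the class's rule gives its reaction energy at ωB97M-V/def2-TZVP as the one at M06-2X/def2-TZVP less 0.8 kcal/mol, with a margin of 0.7 kcal/mol (how far the span above reaches from its median); the margin tells how well the one level can stand in for the other in this class, not how accurate either is. Worked on this step, 12.3 kcal/mol less 0.8 kcal/mol makes 11.5 kcal/mol; the value computed at ωB97M-V/def2-TZVP is 10.3 kcal/mol; 1.2 kcal/mol apart, outside the margin.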